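`COc1cccc([C@@H:5]([CH:1]=[CH2:7])[O:4][C:8]#[N:2])c1`

One bond has to be made and one broken in this rearrangement: N2-C7 forms, joining the nitrogen of the cyano group to the terminal methylene carbon of the vinyl group, and O4-C5 breaks, detaching the oxygen from the benzylic carbon. The other four changes are changes of bond order in the same step: C8-O4 rises to a double bond, C5-C1 rises to a double bond, N2-C8 drops from a triple to a double bond, and C1-C7 drops to a single bond.

The reactant is `C=C[C@@H](OC#N)c1cccc(OC)c1`, or with its atoms labelled, `COc1cccc([C@@H:5]([CH:1]=[CH2:7])[O:4][C:8]#[N:2])c1`. It is a single molecule with one stereogenic centre, C5, which carries a hydrogen, the oxygen O4, the vinyl carbon C1 and a benzene ring. O4 links C5 to the cyano carbon C8, and C8 carries no substituent beyond O4 and N2. The vinyl group has one hydrogen on C1 and two on C7. The benzene ring bears a methoxy group meta to the ring carbon that holds C5.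

Two chains of three atoms are involved, C5, C1, C7 on the carbon side and O4, C8, N2 on the heteroatom side. At the transition state the reacting atoms form a ring of six atoms, in the sequence C5, C1, C7, N2, C8, O4.

The product is `COc1cccc(/[CH:5]=[CH:1]\[CH2:7][N:2]=[C:8]=[O:4])c1`. Its stereogenic centre is gone: C5 is now an alkene carbon with its hydrogen and the benzene ring, and the ring and C7 stand on the same side of the double bond as drawn. The methoxy group stays where it was, meta to the ring carbon that holds C5. C7 remains a methylene carbon, now attached to N2. N2 and O4 are the two ends of a linear-drawn group around C8, with O4 terminal and carrying no other substituent.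

A card of this reaction's class is counted over 48 reactions that we have computed ourselves, each with a path that joins its two ends; each is, as drawn, a [3,3]-sigmatropic rearrangement of an allylic cyanate or thiocyanate to an isocyanate or isothiocyanate; all of them are computed here along the path that forms the new stereogenic double bond in the (Z) form, and start from an allyl cyanate or allyl thiocyanate. The level is ωB97M-V/def2-TZVP//B3LYP-D3(BJ)/def2-SVP in the gas phase, the energies are electronic, and a barrier counts from the minimum at the reactant end of the path. On the card the middle eight tenths of the barriers run from 14.2 kcal/mol to 19.8 kcal/mol, around a median of 17.6 kcal/mol. With each member left out in turn, the median of the others misses its barrier by 2.0 kcal/mol on the mean and comes within two kcal/mol for 67% of them. Made without this reaction, the estimate is 17.6 kcal/mol. Calculated, the barrier is 18.7 kcal/mol. Against the card's middle eight tenths this barrier lies inside the span. The estimate came out 1.1 kcal/mol too low, a miss smaller than the card's mean error of 2.0 kcal/mol. At the saddle point, for N2-C7 eight of ten of the card's reactions have 2.40 Å to 2.65 Å, the card estimates 2.56 Å, and the calculation gives 2.60 Å; for O4-C5 eight of ten of the card's reactions have 1.97 Å to 2.13 Å, the card estimates 2.04 Å, and the calculation gives 2.05 Å. As judged by how far its bonds have changed, the saddle point is early.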